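The ring of `C[C@H:5]1[O:6][C:1](=O)[CH2:3][CH:9]=[C:7]1c1ccoc1` has six atoms, and every ring atom takes part in the change. C5 bears a methyl group and is bonded to the ring oxygen O6. C1 is a carbonyl carbon that stands between O6 and the methylene carbon C3. C7 carries a furan ring and a double bond to C9, and it is bonded to C5 on its other side. The step as drawn is `C[C@H:5]1[O:6][C:1](=O)[CH2:3][CH:9]=[C:7]1c1ccoc1>>C/[CH:5]=[C:7](/c1ccoc1)[CH:9]=[CH2:3].O=[C:1]=[O:6]`. As drawn, from left to right, this step is a retro-hetero-Diels-Alder loss of carbon dioxide from a 3,6-dihydro-2-pyranone to a diene. C3-C1 breaks and C5-O6 breaks, so the ring opens and carbon dioxide departs. C3-C9, C7-C5 and O6-C1 each rise to a double bond, and C9-C7 drops to a single bond. How high is the saddle point of this change? Is its height one number, or does the answer depend on the kind of energy quoted and on the point from which the count begins?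

Throughout, barriers are counted from the reactant at its lowest located minimum; unless something else is named they are given in electronic energy, in the gas phase, at ωB97M-V/def2-TZVP//B3LYP-D3(BJ)/def2-SVP. The calculation gives a 50.9 kcal/mol barrier in electronic energy above the reactant at its lowest located minimum at ωB97M-V/def2-TZVP//B3LYP-D3(BJ)/def2-SVP in the gas phase. The zero-point correction brings a 48.1 kcal/mol barrier in electronic energy with zero-point energy above the reactant at its lowest located minimum at ωB97M-V/def2-TZVP//B3LYP-D3(BJ)/def2-SVP in the gas phase. Next in the sequence comes a 48.4 kcal/mol barrier in enthalpy above the reactant at its lowest located minimum at ωB97M-V/def2-TZVP//B3LYP-D3(BJ)/def2-SVP in the gas phase. The free energy then enters with a 48.0 kcal/mol barrier in free energy (harmonic, 1 atm) above the reactant at its lowest located minimum at ωB97M-V/def2-TZVP//B3LYP-D3(BJ)/def2-SVP in the gas phase. The treatment of low modes after Grimme gives each vibration an entropy between that of a harmonic oscillator and that of a free rotor, closer to the rotor the softer the vibration, while zero-point energy and enthalpy stay harmonic. This treatment yields a 47.9 kcal/mol barrier in free energy (low modes after Grimme, 1 atm) above the reactant at its lowest located minimum at ωB97M-V/def2-TZVP//B3LYP-D3(BJ)/def2-SVP in the gas phase. The standard state is the remaining choice among the kinds of energy. The change of standard state gives a 48.0 kcal/mol barrier in free energy (harmonic, 1 M) above the reactant at its lowest located minimum at ωB97M-V/def2-TZVP//B3LYP-D3(BJ)/def2-SVP in the gas phase. With the Grimme treatment, the step has a 47.9 kcal/mol barrier in free energy (low modes after Grimme, 1 M) above the reactant at its lowest located minimum at ωB97M-V/def2-TZVP//B3LYP-D3(BJ)/def2-SVP in the gas phase.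

The zero of the count is the open question that remains. The path has a starting point of its own at its reactant end. Counted from there, the step has a 50.9 kcal/mol barrier in electronic energy above the minimum at the reactant end of the path at ωB97M-V/def2-TZVP//B3LYP-D3(BJ)/def2-SVP in the gas phase.

The path ends at the diene and carbon dioxide. The step has a reaction energy of 3.0 kcal/mol in electronic energy between the minima at the two ends of the path at B3LYP-D3(BJ)/def2-SVP in the gas phase. It has a reaction energy of 3.8 kcal/mol in electronic energy between the minima at the two ends of the path at ωB97M-V/def2-TZVP//B3LYP-D3(BJ)/def2-SVP in the gas phase.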